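`C=[C:4]([N:5](C)N)[CH:9](C)[C:1]#N`

Notes to self on the cyano shift. The ring to keep in mind is C1, N5, C4 and C9: at the saddle point these reacting atoms form a ring of four atoms, and every bond that changes lies in it.

The starting material is `C=[C:4]([N:5](C)N)[CH:9](C)[C:1]#N`. C4 is the substituted carbon of a terminal alkene. It carries N5, the nitrogen that holds a methyl group and an amino group, and it is joined to C9. C9 holds a methyl group, one hydrogen and the cyano carbon C1. Going round the ring: C1 is bonded to C9, C9 to C4, C4 to N5, and the gap between N5 and C1 is the open side.

Now the changes, read from `C=[C:4]([N:5](C)N)[CH:9](C)[C:1]#N>>C=[C:4]=[CH:9]C.C[N:5](N)[C:1]#N`. N5-C1 forms, which closes the open side. C9-C1 breaks, so the cyano group leaves carbon for nitrogen. N5-C4 breaks, so the nitrogen fragment comes away from the carbon chain. C9-C4 rises to a double bond. C4 already has a double bond to the methylene end, so the hydrocarbon left over has two double bonds meeting at C4: that is `C=C=CC`. The other fragment is `C[N:5](N)[C:1]#N`, with methyl, amino and cyano groups all on N5. One molecule goes in, two come out.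

Questions for the energies. How high is the barrier of this step? What does the reaction energy come to? How far does each answer depend on the level chosen?

Convention before any energy: what follows is electronic energy at B3LYP-D3(BJ)/def2-SVP in the gas phase wherever nothing else is named, with each barrier counted from the minimum at the reactant end of the path. The geometries were optimised at B3LYP-D3(BJ)/def2-SVP; every other level below is a single point on those structures.

For the climb out of the reactant minimum the calculation finds an 82.6 kcal/mol barrier in electronic energy above the minimum at the reactant end of the path at B3LYP-D3(BJ)/def2-SVP in the gas phase. The two product fragments lie at a 32.9 kcal/mol reaction energy in electronic energy between the minima at the two ends of the path at B3LYP-D3(BJ)/def2-SVP in the gas phase.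

Next, the same functional and basis set with the dispersion term taken out. The result is an 82.5 kcal/mol barrier in electronic energy above the minimum at the reactant end of the path at B3LYP/def2-SVP//B3LYP-D3(BJ)/def2-SVP in the gas phase. On the role of that term, at B3LYP-D3(BJ)/def2-SVP, in electronic energy, the D3(BJ) dispersion term moves the barrier, counted from the minimum at the reactant end of the path, by 0.0 kcal/mol, which counts as about the same. The reaction energy here comes out as a 30.8 kcal/mol reaction energy in electronic energy between the minima at the two ends of the path at B3LYP/def2-SVP//B3LYP-D3(BJ)/def2-SVP in the gas phase.

Then the two single points in the triple-zeta basis. One of them has an 89.3 kcal/mol barrier in electronic energy above the minimum at the reactant end of the path at M06-2X/def2-TZVP//B3LYP-D3(BJ)/def2-SVP in the gas phase. As for the shift, set against B3LYP-D3(BJ)/def2-SVP, M06-2X/def2-TZVP//B3LYP-D3(BJ)/def2-SVP raises the barrier, counted from the minimum at the reactant end of the path, by 6.8 kcal/mol, both in electronic energy in the gas phase. Its products sit at a 33.9 kcal/mol reaction energy in electronic energy between the minima at the two ends of the path at M06-2X/def2-TZVP//B3LYP-D3(BJ)/def2-SVP in the gas phase.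

The remaining level yields an 88.8 kcal/mol barrier in electronic energy above the minimum at the reactant end of the path at ωB97M-V/def2-TZVP//B3LYP-D3(BJ)/def2-SVP in the gas phase, and beside it stands a 34.8 kcal/mol reaction energy in electronic energy between the minima at the two ends of the path at ωB97M-V/def2-TZVP//B3LYP-D3(BJ)/def2-SVP in the gas phase. For this shift, set against B3LYP-D3(BJ)/def2-SVP, ωB97M-V/def2-TZVP//B3LYP-D3(BJ)/def2-SVP raises the barrier, counted from the minimum at the reactant end of the path, by 6.2 kcal/mol, both in electronic energy in the gas phase.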